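Selenium carries a methyl group, a doubly bonded oxygen and a two-carbon chain, and the outer carbon of that chain carries a benzene ring with a cyano group: `C[Se@@:3](=[O:7])[CH2:4][CH2:5]c1cccc(C#N)c1>>C[Se:3][OH:7].N#Cc1cccc([CH:5]=[CH2:4])c1`. The step drawn here, read from left to right, is a selenoxide syn elimination. The reactant is one neutral molecule with no formal charges as drawn, and it has a defined configuration at Se3. Se3 bears the methyl group, O7 and the methylene carbon C4. C4 is joined to C5, a second methylene carbon, which bears H5, a further hydrogen and the ring. The cyano group stands meta to the ring carbon that bears C5. Read along the chain, the reacting atoms run O7, Se3, C4, C5, H5, so the two ends of this chain are the atoms joined by the new bond. H5-O7 forms, H5-C5 breaks and C4-Se3 breaks: one bond forms and two break. C5-C4 rises to a double bond, and Se3-O7 drops to a single bond. The methyl group on Se3, the two hydrogens on C4, the ring and the cyano group all stand in the products as they stand in the reactant. One molecule gives two: `C[Se:3][OH:7]`, in which Se3 now bears the methyl group and O7, with the former H5 on O7, and `[CH2:4]=[CH:5]c1cccc(C#N)c1`, in which C4 is a terminal methylene carbon and C5 bears the ring and one hydrogen. Geometries from B3LYP-D3(BJ)/def2-SVP; on them electronic energies in the gas phase, barriers from the reactant at its lowest located minimum. At M06-2X/def2-TZVP this step's barrier is 23.1 kcal/mol, at ωB97M-V/def2-TZVP 24.1 kcal/mol: a move by +1.0 kcal/mol. Among the 62 steps of its class computed alike the median move is +0.8 kcal/mol; between +0.4 kcal/mol and +1.1 kcal/mol lie eight of ten: this step lies inside that span. The barrier at M06-2X/def2-TZVP with the class's median added came within 0.4 kcal/mol of the barrier at ωB97M-V/def2-TZVP in eight of ten or more of these steps: allow for as much on a next step of the class. On this step itself 23.1 kcal/mol with the median added gives 23.9 kcal/mol, 0.2 kcal/mol from the 24.1 kcal/mol at ωB97M-V/def2-TZVP: within that allowance; without the median added the miss is 1.0 kcal/mol; this step is one of the 62 steps counted.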